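Start with the groups at the reacting atoms, read off the drawing: `CCC/[C:7](C)=[S+:9]/[O-:4].c1cc([C:2]#[CH:3])co1>>CCC[C@:7]1(C)[S:9][O:4][CH:3]=[C:2]1c1ccoc1`. As drawn, from left to right, this step is a 1,3-dipolar cycloaddition of a sulfine (a thiocarbonyl oxide) to an alkyne.

On the sulfine `CCC/[C:7](C)=[S+:9]/[O-:4]`, C7 carries a methyl group and a propyl chain and has no hydrogen. It is double-bonded to S9, which holds the formal plus charge, and S9 is single-bonded to O4, which holds the formal minus charge. The drawing fixes the geometry at the C7-S9 double bond: O4 stands on the methyl side, across from the propyl chain. S9 and O4 carry nothing else. On the alkyne `[CH:3]#[C:2]c1ccoc1`, C2 and C3 share the triple bond. C3 is the terminal carbon and bears one hydrogen. C2 bears a furan ring, joined through a ring carbon that has no bond to the furan oxygen. The furan ring stays as drawn on both sides of the arrow.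

Two bonds form: C7-C2 joins the sulfine carbon to the furan-bearing end of the alkyne, and O4-C3 joins the sulfine oxygen to the terminal end. C7-S9 drops to a single bond and C2-C3 drops to a double bond. S9-O4 is drawn single on both sides. At the saddle point the reacting atoms C7, S9, O4, C3 and C2 form a ring of five atoms.

The product `CCC[C@:7]1(C)[S:9][O:4][CH:3]=[C:2]1c1ccoc1` is a neutral five-membered ring with sulfur and oxygen as neighbours. C7 now bears the methyl group, the propyl chain, S9 and C2, and is drawn with one configuration. C3 bears its hydrogen and O4, C2 bears the furan ring and C7, and C2-C3 is the ring's double bond.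

Electronic energies in the gas phase, barriers from the separated molecules; both levels on geometries from B3LYP-D3(BJ)/def2-SVP. Between B3LYP-D3(BJ)/def2-SVP and B3LYP-D3(BJ)/def2-TZVP this step's barrier moves by +8.9 kcal/mol: from 13.9 kcal/mol to 22.8 kcal/mol. Its class, 511 steps computed alike, has a median of +8.2 kcal/mol for that change, with eight of ten from +6.9 kcal/mol to +9.8 kcal/mol: this step lies inside that span. The barrier at B3LYP-D3(BJ)/def2-SVP with the class's median added came within 1.6 kcal/mol of the barrier at B3LYP-D3(BJ)/def2-TZVP in eight of ten or more of these steps: allow for as much on a next step of the class. Held against this step: the sum, 22.1 kcal/mol, lies 0.7 kcal/mol from the barrier at B3LYP-D3(BJ)/def2-TZVP, 22.8 kcal/mol: inside the allowance.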